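`CC(=O)[C:9]#[N+:8][O-:6].C[C:5]#[C:7]c1ccccn1`

Let us start with what sits where on the board. C9 carries an acetyl group and is triple-bonded to N8, and N8 bears O6. In the other molecule C5 and C7 share a triple bond; C5 carries a methyl group and C7 carries a pyridyl ring, joined through the ring carbon next to the ring nitrogen. We write the whole change out: `CC(=O)[C:9]#[N+:8][O-:6].C[C:5]#[C:7]c1ccccn1>>CC(=O)[c:9]1[n:8][o:6][c:5](C)[c:7]1-c1ccccn1`. As drawn, from left to right, this step is a 1,3-dipolar cycloaddition of a nitrile oxide to an alkyne. Partner A is `CC(=O)[C:9]#[N+:8][O-:6]`, which bears O6, N8 and C9, and partner B is `C[C:5]#[C:7]c1ccccn1`, which bears C5 and C7.

Two bonds form, C9-C7 and O6-C5. In the product, O6, N8, C9, C7 and C5 make up a ring of five atoms, with the acetyl group on C9, the pyridyl ring on C7 and the methyl group on C5.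

What should these groups do? The forecaster reasoned that the acetyl group should make C9 the most electrophilic end of the dipole. It reasoned that the methyl group should push the largest occupied-orbital amplitude toward C7. The forecaster expected the pyridyl ring to stabilize developing charge at C7 through conjugation. The forecaster concluded that C9 would reach for C7 first, and that the bond from O6 to C5 would lag behind. The forecaster pictured a clearly asynchronous geometry and guessed a distance for each contact on that ground. For the height of the barrier, the forecaster thought that an internal alkyne with an aryl group should cost extra distortion. It argued that partly sacrificing the conjugation with the pyridyl ring would add to the cost. It expected the pairing of an electron-poor dipole with a moderately donating alkyne to offset part of this.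

Now we go to the saddle point. The optimised structure has 2.19 Å for C9-C7 and 2.36 Å for O6-C5 at the transition state. The finished ring has C9-C7 at 1.44 Å at the product end of the path and O6-C5 at 1.35 Å. The blind forecast of 2.15 Å for C9-C7 at the transition state came out 0.04 Å too short, which counts as a hit. On the carbon-oxygen contact, the forecast of 2.45 Å for O6-C5 came out 0.09 Å too long, which counts as a hit.

By bond order is meant the Wiberg bond order in the IAO basis, at B3LYP-D3(BJ)/def2-SVP. How far has each forming bond come? At the saddle point we find C9-C7 with a bond order of 0.27 at the transition state and O6-C5 with a bond order of 0.19. C9-C7 has made 23% of its change in bond order, and O6-C5 has made 17% of its change in bond order. The two forming bonds have made 20% of their change in bond order on average, and this is an early transition state. Along the path the bonds change in one stage. The blind forecast that C9-C7 would be further along than O6-C5 at the transition state has the numbers leaning its way: they put C9-C7 ahead, though not by enough on every measure for a firm call.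

How high is the climb, then? Barriers are counted from the separated molecules; unless something else is named they are given in electronic energy, in the gas phase, at M06-2X/def2-TZVP//B3LYP-D3(BJ)/def2-SVP. The calculation gives a barrier of 15.6 kcal/mol in electronic energy above the separated molecules at M06-2X/def2-TZVP//B3LYP-D3(BJ)/def2-SVP in the gas phase. The blind forecast of 15.5 kcal/mol for the barrier in electronic energy above the separated molecules at M06-2X/def2-TZVP//B3LYP-D3(BJ)/def2-SVP in the gas phase came out 0.1 kcal/mol too low, which counts as a hit. And where does the step end? We arrive at a reaction energy in electronic energy between the separate, relaxed molecules of the two sides at M06-2X/def2-TZVP//B3LYP-D3(BJ)/def2-SVP in the gas phase that comes to -83.4 kcal/mol.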